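Which bonds have to be made and broken in `C1CC1[N+:7](=[CH2:1])[O-:3].FC(F)(F)[N:8]=[CH2:9]>>FC(F)(F)[N:8]1[CH2:1][N:7](C2CC2)[O:3][CH2:9]1`, and what margin do I keep on a further step of the same class?

As drawn, from left to right, this step is a 1,3-dipolar cycloaddition of a nitrone to an imine.

Two bonds have to be made, C1-N8 and O3-C9, and no pair of atoms comes apart. Start on the left with the nitrone `[CH2:1]=[N+:7]([O-:3])C1CC1`. Its C1 is a methylene end, double-bonded to N7. N7 carries the formal positive charge and a cyclopropyl group, and O3, single-bonded to N7, carries the formal negative charge. Its partner is the imine `[CH2:9]=[N:8]C(F)(F)F`, whose N8 bears a trifluoromethyl group and is double-bonded to C9, a second methylene end. The new C1-N8 bond joins the methylene end of the nitrone to the imine nitrogen, and the new O3-C9 bond joins the nitrone oxygen to the methylene carbon of the imine. C1-N7 drops to a single bond, and N8-C9 drops to a single bond. On the right stands `FC(F)(F)[N:8]1[CH2:9][O:3][N:7](C2CC2)[CH2:1]1`, a five-membered ring of two nitrogens, two carbons and one oxygen, with no formal charge on any atom. In that ring C1 lies between the two nitrogens, and C9 lies between N8 and O3.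

All energies are electronic energies in the gas phase; one set of geometries, optimised at B3LYP-D3(BJ)/def2-SVP, serves both levels; each reaction energy is taken between the separate, relaxed molecules of the two sides. This step's reaction energy is -23.2 kcal/mol at B3LYP/def2-SVP and -29.0 kcal/mol at B3LYP-D3(BJ)/def2-SVP: a shift of -5.8 kcal/mol. In this class, with 73 steps counted, shifts run from -8.5 kcal/mol to -6.2 kcal/mol in eight cases of ten, with a median of -7.5 kcal/mol; this step is among those counted and lies over that span. For a further step in this class, its reaction energy at B3LYP/def2-SVP less 7.5 kcal/mol stands for the one at B3LYP-D3(BJ)/def2-SVP; the margin is 1.3 kcal/mol, as far as that span reaches from the median; what the margin covers is the shift's spread among the counted steps, not the error of either level. Worked on this step, -23.2 kcal/mol less 7.5 kcal/mol makes -30.7 kcal/mol, where B3LYP-D3(BJ)/def2-SVP gives -29.0 kcal/mol, a gap of 1.7 kcal/mol, outside the margin.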